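In `CC[C:5]#[N+:1][O-:6].C[C:2](Cl)=[CH2:9]>>CC[C:5]1=[N:1][O:6][C@@:2](C)(Cl)[CH2:9]1`, C5 carries an ethyl group and is bonded to N1, which bears O6, while C2 carries a methyl group and a chlorine and C9 is a methylene end. N1 has the formal positive charge and O6 the formal negative one. In the product, C5 keeps its ethyl group, and C2 has four neighbours other than hydrogen: O6, C9, the chlorine and the methyl group. C5-C9 forms, O6-C2 forms, C5-N1 drops from a triple to a double bond, and C9-C2 drops to a single bond. As drawn, from left to right, this step is a 1,3-dipolar cycloaddition of a nitrile oxide to an alkene.

From the structures one would expect the methyl group and the chlorine on C2 to push the barrier above that of a plain terminal alkene. The forecaster reasoned that both groups would need room at C2 in the transition state. The forecaster judged the chlorine a mild deactivator toward the dipole carbon. It thought the ethyl group on C5 too remote to matter, but was mistaken to call the group remote, as C5 itself forms one of the new bonds. The forecaster reasoned that the reaction energy would come from trading two pi bonds for two sigma bonds. It expected a strongly exothermic step, and it thought the chlorine at the new centre would add little penalty.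

Unless something else is named, an energy here is an electronic energy at ωB97M-V/def2-TZVP on geometries from B3LYP-D3(BJ)/def2-SVP in the gas phase and a barrier is counted from the separated molecules. The calculation places the saddle point at a 15.0 kcal/mol barrier at ωB97M-V/def2-TZVP//B3LYP-D3(BJ)/def2-SVP in the gas phase, in electronic energy, above the separated molecules. The blind forecast of 15.5 kcal/mol for the barrier in electronic energy above the separated molecules at ωB97M-V/def2-TZVP//B3LYP-D3(BJ)/def2-SVP in the gas phase lies 0.5 kcal/mol over the calculated value and counts as a hit.

That electronic figure is the start of a series of kinds of energy for one saddle point. With zero-point energy the step shows a 15.7 kcal/mol barrier at ωB97M-V/def2-TZVP//B3LYP-D3(BJ)/def2-SVP in the gas phase, in electronic energy with zero-point energy, above the separated molecules. The enthalpy of activation is the heat content of the saddle point minus that of the starting point, with zero-point and thermal motion included. In that kind of energy the step has a 15.3 kcal/mol barrier at ωB97M-V/def2-TZVP//B3LYP-D3(BJ)/def2-SVP in the gas phase, in enthalpy, above the separated molecules. Passing to free energy brings a 27.7 kcal/mol barrier at ωB97M-V/def2-TZVP//B3LYP-D3(BJ)/def2-SVP in the gas phase, in free energy (harmonic, 1 atm), above the separated molecules. Treating the low modes after Grimme yields a 28.4 kcal/mol barrier at ωB97M-V/def2-TZVP//B3LYP-D3(BJ)/def2-SVP in the gas phase, in free energy (low modes after Grimme, 1 atm), above the separated molecules. A change of standard state then gives a 26.5 kcal/mol barrier at ωB97M-V/def2-TZVP//B3LYP-D3(BJ)/def2-SVP in the gas phase, in free energy (low modes after Grimme, 1 M), above the separated molecules.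

So far every count has started from the separated molecules. The other possible zero is the complex that the two partners form, and there the calculation has a 19.8 kcal/mol barrier at ωB97M-V/def2-TZVP//B3LYP-D3(BJ)/def2-SVP in the gas phase, in electronic energy, above the complex of the two partners. The same zero carries a 21.5 kcal/mol barrier at ωB97M-V/def2-TZVP//B3LYP-D3(BJ)/def2-SVP in the gas phase, in free energy (low modes after Grimme, 1 atm), above the complex of the two partners. The saddle point is one and the same in all these counts; only the zero has moved. Counted from the complex of the two partners the barrier in electronic energy at B3LYP-D3(BJ)/def2-SVP in the gas phase is 7.1 kcal/mol higher than counted from the separated molecules. Keep basis-set superposition in mind: with a double-zeta basis, partners that sit close use each other's basis functions, so the complex and the saddle point both come out a few kcal/mol too low relative to the separated molecules.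

The step ends in the ring `CCC1=NO[C@@](C)(Cl)C1`. The path has a reaction energy of -48.2 kcal/mol at ωB97M-V/def2-TZVP//B3LYP-D3(BJ)/def2-SVP in the gas phase, in electronic energy, between the minima at the two ends of the path. The geometry method has a reaction energy of -39.7 kcal/mol at B3LYP-D3(BJ)/def2-SVP in the gas phase, in electronic energy, between the minima at the two ends of the path. The two sides have a reaction energy of -53.0 kcal/mol at ωB97M-V/def2-TZVP//B3LYP-D3(BJ)/def2-SVP in the gas phase, in electronic energy, between the separate, relaxed molecules of the two sides. The blind forecast of -43.0 kcal/mol for the reaction energy in electronic energy between the separate, relaxed molecules of the two sides at ωB97M-V/def2-TZVP//B3LYP-D3(BJ)/def2-SVP in the gas phase lies 10.0 kcal/mol over the calculated value.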